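Notes to self on one step: `N#CC[C:8]1=[CH:6][CH:3]=[CH:1][C@H:2]1[SiH3:4]>>N#CC[C@:8]1([SiH3:4])[CH:6]=[CH:3][CH:1]=[CH:2]1`.

On first sight of the structures the forecaster pictured silicon moving from C2 to C8 in one concerted suprafacial migration. The step drawn here, read from left to right, is a [1,5]-sigmatropic shift of a silyl group around a cyclopentadiene ring.

Before going on, read the drawing carefully. The ring is a five-membered carbon ring. Walking round it from the silicon-bearing carbon of the reactant gives C2, C1, C3, C6, C8, and C8 closes back onto C2, so the start and the end of the migration are ring neighbours. On the left C2 carries the silyl group and C8 carries the cyanomethyl group, with double bonds at C8-C6 and C3-C1. On the right C8 carries both groups, and the double bonds sit at C6-C3 and C2-C1. Si4-C2 breaks and Si4-C8 forms. C8-C6 and C3-C1 each drop to a single bond, while C6-C3 and C2-C1 each rise to a double bond.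

Back to the forecaster. It pictured a bridging arrangement with silicon above the ring edge shared by C2 and C8 and partly bonded to both. The forecaster reasoned that the large diffuse valence of silicon and its long soft bond to carbon would keep good overlap at both carbons. The forecaster thought the ring pi system would be only slightly perturbed. The forecaster concluded that this overlap should keep the barrier down.

Then the substituent. The forecaster assumed the cyanomethyl group would have a small electronic influence on the transition state. The product would put silicon on a fully substituted ring carbon and should be slightly less stable than the reactant. That mild penalty should pull the transition state a little toward the product side. The forecaster argued that the bridging geometry would be nearly symmetric anyway and concluded that the transition state would be central.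

For the lengths, the forecaster assumed both partial bonds would be stretched beyond a normal silicon-carbon single bond. It reasoned that the forming Si4-C8 would be slightly longer than the breaking Si4-C2.

Now the calculation. The saddle point carries a single imaginary frequency of 344i cm-1. Where does silicon sit on it? Start with the bond that goes: the optimised structures have Si4-C2 measuring 1.92 Å at the reactant end of the path, then Si4-C2 measuring 2.18 Å at the transition state. For this distance, the forecast of 2.20 Å for Si4-C2 is 0.02 Å longer than the calculated value and counts as a hit.

On the arriving side the saddle point has Si4-C8 measuring 2.17 Å. The forecast of 2.27 Å for Si4-C8 is 0.10 Å longer than the calculated value and counts as a hit. The path ends with Si4-C8 measuring 1.94 Å at the product end of the path. Si4-C8 at the transition state, 2.17 Å, and Si4-C2, 2.18 Å, are about the same.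

Next, the bonding behind those distances. The charges are IAO charges and the bond orders are of Wiberg's kind, in the IAO basis, at B3LYP-D3(BJ)/def2-SVP. The two silicon contacts show Si4-C8 with a bond order of 0.42 at the transition state and Si4-C2 with a bond order of 0.41. What is the ring doing at this point? One pair of ring bonds shows C2-C1 with a bond order of 1.36 and C6-C3 with a bond order of 1.46. The other pair shows C8-C6 with a bond order of 1.30 and C3-C1 with a bond order of 1.43.

Charges next, atom by atom. Silicon shows a charge of 0.64 e on Si4 at the reactant end of the path, then a charge of 0.68 e on Si4 at the transition state. The carbon it leaves shows a charge of -0.36 e on C2 at the reactant end of the path, then a charge of -0.24 e on C2 at the transition state. The carbon it reaches shows a charge of 0.00 e on C8 at the reactant end of the path, then a charge of -0.10 e on C8 at the transition state.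

How far have the two silicon bonds come? Si4-C8 stands at 52% of its change in bond order, and Si4-C2 stands at 52% of its change in bond order. The calculation also gives a synchronicity of 1.00 at the transition state. Of the stretching of the two forming and breaking bonds in the imaginary mode, Si4-C8 makes up 49%, and of the stretching of the two forming and breaking bonds in the imaginary mode, Si4-C2 makes up 51%. On the look of the saddle point, the blind forecast that the transition state would be central holds: the saddle point is central.

Energies come at the end of these notes. What follows is free energy (harmonic, 1 atm) at ωB97M-V/def2-TZVP on geometries from B3LYP-D3(BJ)/def2-SVP in the gas phase wherever nothing else is named, with each barrier counted from the reactant at its lowest located minimum. Across the whole step the calculation has a reaction energy in free energy (harmonic, 1 atm) between the separate, relaxed molecules of the two sides at ωB97M-V/def2-TZVP//B3LYP-D3(BJ)/def2-SVP in the gas phase that comes to 3.8 kcal/mol. For the height of the saddle point it gives a barrier in free energy (harmonic, 1 atm) above the reactant at its lowest located minimum at ωB97M-V/def2-TZVP//B3LYP-D3(BJ)/def2-SVP in the gas phase that comes to 14.8 kcal/mol. The blind forecast of 15.0 kcal/mol for the barrier in free energy (harmonic, 1 atm) above the reactant at its lowest located minimum at ωB97M-V/def2-TZVP//B3LYP-D3(BJ)/def2-SVP in the gas phase lies 0.2 kcal/mol over the calculated value and counts as a hit.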